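Let's begin at the reactant end of the path, with the two molecules exactly as they are drawn: `C[N+:3](=[CH2:2])[N-:9]C(=O)C(F)(F)F.C/[CH:6]=[CH:8]\C=O>>C[N:3]1[CH2:2][C@H:8](C=O)[C@H:6](C)[N:9]1C(=O)C(F)(F)F`. The step drawn here, read from left to right, is a 1,3-dipolar cycloaddition of an azomethine imine to an alkene.

Take the left-hand molecule first, `[CH2:2]=[N+:3](C)[N-:9]C(=O)C(F)(F)F`. You have a chain of three atoms. C2, a methylene end, is double-bonded to N3; N3 carries a methyl group and the positive charge; N9, next to it, carries the negative charge and an acyl group that ends in a trifluoromethyl group. Now the other molecule, `C/[CH:6]=[CH:8]\C=O`. C6 and C8 share the double bond, C6 carries a methyl group and C8 carries a formyl group.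

Compare the labels on the two sides of the arrow, and you can read off the changes. C2-C8 forms, N9-C6 forms, C2-N3 drops to a single bond and C8-C6 drops to a single bond. C2, N3, N9, C6 and C8 are then joined in a ring. The product, `C[C@H:6]1[C@@H:8](C=O)[CH2:2][N:3](C)[N:9]1C(=O)C(F)(F)F`, has a five-membered ring. The transition state of this path has the endo shape, with the formyl group as the reference group, and it is s-cis at the carbonyl group on C8.

Two conventions come next. Here, by bond order is meant the Wiberg bond order in the IAO basis, by charge the IAO charge. Also, energies are given in electronic energy at B3LYP-D3(BJ)/def2-SVP in the gas phase and a barrier is counted from the complex of the two partners, unless something else is named.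

Now put your finger on C2 and C8, then on N9 and C6. At 24% of the stretch of the path in which the bonds change, the electronic energy at B3LYP-D3(BJ)/def2-SVP in the gas phase is 9.8 kcal/mol above the complex of the two partners, with C2-C8 at 2.57 Å (bond order 0.11), N9-C6 at 2.40 Å (0.15).

How high does the path go? The calculation finds a barrier of 13.8 kcal/mol at B3LYP-D3(BJ)/def2-SVP in the gas phase, in electronic energy, above the complex of the two partners. Beside it stands a barrier of 16.0 kcal/mol at ωB97M-V/def2-TZVP//B3LYP-D3(BJ)/def2-SVP in the gas phase, in electronic energy, above the complex of the two partners.

Where does the transition state lie? 48% of the stretch of the path in which the bonds change lies before the transition state. And how far have the two forming bonds come by then? The two forming bonds have made 36% of their change in bond order at the transition state, on average: by that measure (under 40% early, over 60% late) it is early; where it lies on the way, in per cent of the stretch, is another measure. Which of them has come further, N9-C6 or C2-C8? N9-C6 and C2-C8 are about equally far along at the transition state.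

Do the bonds change together or one after the other? Along the path N9-C6 and C2-C8 change together. The path has a single stage. By what point has each of the two bonds made half of its change? C2-C8 has made half of its change by 58% of the stretch of the path in which the bonds change, and N9-C6 has made half of its change by 58% of that stretch.

Now go past the transition state and look again at C2 and C8, then at N9 and C6. At 97% of the stretch of the path in which the bonds change, the electronic energy at B3LYP-D3(BJ)/def2-SVP in the gas phase is 14.6 kcal/mol below the complex of the two partners, with C2-C8 at 1.60 Å (bond order 0.92), N9-C6 at 1.58 Å (0.89). From the point at 97% of that stretch the energy has 10.1 kcal/mol yet to fall to the minimum at the product end of the path. In the calculation, the step has a reaction energy of -24.7 kcal/mol at B3LYP-D3(BJ)/def2-SVP in the gas phase, in electronic energy, between the minima at the two ends of the path.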